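`[CH2:5]=[N+:8]=[N-:4].CC[C:2](C)=[S:3]`

A methyl group and an ethyl group sit on C2, the thiocarbonyl carbon of `CC[C:2](C)=[S:3]`, and C2 carries no hydrogen. The sulfur S3 is bonded to C2 alone. In `[CH2:5]=[N+:8]=[N-:4]` the carbon C5 is a methylene end with two hydrogens and no other substituent. N8 is the middle nitrogen, with the formal positive charge, and N4 is the terminal nitrogen, with the formal negative charge and no substituent. The product as drawn is `CC[C@@:2]1(C)[N:4]=[N:8][CH2:5][S:3]1`. As drawn, from left to right, this step is a 1,3-dipolar cycloaddition of a diazo compound to a thiocarbonyl group.

Reading the labels across the arrow, two bonds form, and each links an atom of one reactant to an atom of the other. C5-S3 joins the methylene carbon to the sulfur. N4-C2 joins the terminal nitrogen to the thiocarbonyl carbon. The diazo compound enters through its two ends, C5 and N4, and the thiocarbonyl group enters through both of its atoms, C2 and S3. In the same step C5-N8 drops to a single bond, and S3-C2 drops to a single bond. N8-N4 is drawn as a double bond on both sides of the arrow. The product carries no formal charge.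

The new bonds differ in what stands at their ends as drawn. C5-S3 has a carbon bearing two hydrogens at one end and a sulfur with no substituent at the other. N4-C2 has a nitrogen with no substituent at one end and, at the other, a carbon bearing the methyl and ethyl groups. At the saddle point the reacting atoms form a ring of five atoms.

The product holds a five-membered ring that runs from C2 through S3, C5, N8 and N4 back to C2, with one sulfur, two nitrogens and two carbons. In that ring C5 is a methylene group between S3 and N8. C2 now bears four different neighbours, namely the methyl group, the ethyl group, S3 and N4, and it is drawn with one defined configuration. The methyl and ethyl groups are the only carbon substituents on the ring, and both stand on C2.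

How far a bond has come means the share that it has made of its change in Wiberg bond order between the path's two ends; energies are electronic, at B3LYP-D3(BJ)/def2-SVP, in the gas phase, counted from the complex of the two partners. 8.2 kcal/mol up to the saddle point, -25.4 kcal/mol from end to end of the path. At the saddle point C5-S3 measures 2.49 Å (bond order 0.33) and N4-C2 measures 2.25 Å (bond order 0.30). There the two forming bonds have come 30% of their way on the mean; in its class, 49 steps computed alike, the median is 31% and eight of ten lie between 27% and 37%: this step lies inside that span. These steps split at their median reaction energy, -23.1 kcal/mol: the more downhill half has its saddle points at a median of 28%, the other half at 36%: in this class the bonds have come less far at the saddle points of the more downhill steps; this step is of the more downhill half. Beside two other classes computed alike, from the most downhill on, each with its median reaction energy and the median of how far the bonds have come at its saddle points: a 1,3-dipolar cycloaddition of a nitrile oxide to a thiocarbonyl group, 64 steps: -35.4 kcal/mol, 23%; this step's class, 49 steps: -23.1 kcal/mol, 31%; a selenoxide syn elimination, 73 steps: -6.7 kcal/mol, 46%. A next step of this step's class has 6 points to allow for around the class's median: eight of ten or more of its steps keep within that; less far the more downhill that next step is. At the more reliable ωB97M-V/def2-TZVP the median reaction energy for this step's class would be about -31 kcal/mol in place of -23.1 kcal/mol. At ωB97M-V/def2-TZVP the median reaction energy for the 1,3-dipolar cycloaddition of a nitrile oxide to a thiocarbonyl group would be about -45 kcal/mol in place of -35.4 kcal/mol.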